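`Cl[c:4]1[cH:1][cH:8][c:6]([O:12][CH2:13][CH:10]=[CH2:7])[cH:2][cH:5]1`

Two bonds have to change hands before anything else can be asked: C8-C7 forms and O12-C13 breaks. The reactant `Cl[c:4]1[cH:1][cH:8][c:6]([O:12][CH2:13][CH:10]=[CH2:7])[cH:2][cH:5]1` carries an allyl group on the ether oxygen O12, and C8 is the ring carbon next to C6, the carbon that bears O12. The product `Cl[C:4]1=[CH:1][C@@H:8]([CH2:7][CH:10]=[CH2:13])[C:6](=[O:12])[CH:2]=[CH:5]1` has the allyl chain on C8, now attached through C7. In the drawn structures C6-O12 and C10-C13 rise to double bonds, and C10-C7 drops to a single bond. At the saddle point the reacting atoms form a ring of six atoms, in a chair shape.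

What has to be fixed before any height is quoted? The convention: energies are given in electronic energy at B3LYP-D3(BJ)/def2-SVP in the gas phase, unless something else is named, and a barrier is counted from the reactant at its lowest located minimum. The saddle point and the minima on both sides were optimised at that level alone, and each other level is a single point on those structures.

How much does the barrier move when the level is changed, and in which direction? Which levels stand apart from the geometry's own?

I take the levels one by one, by name. To begin, in electronic energy in the gas phase, the change from B3LYP-D3(BJ)/def2-SVP to M06-2X/def2-SVP//B3LYP-D3(BJ)/def2-SVP raises the barrier, counted from the reactant at its lowest located minimum, by 9.6 kcal/mol. Next, in electronic energy in the gas phase, the change from B3LYP-D3(BJ)/def2-SVP to PBE0-D3(BJ)/def2-SVP//B3LYP-D3(BJ)/def2-SVP raises the barrier, counted from the reactant at its lowest located minimum, by 3.3 kcal/mol. With the other basis set, in electronic energy in the gas phase, the change from B3LYP-D3(BJ)/def2-SVP to PBE0-D3(BJ)/def2-TZVP//B3LYP-D3(BJ)/def2-SVP raises the barrier, counted from the reactant at its lowest located minimum, by 1.4 kcal/mol. Then, in electronic energy in the gas phase, the change from B3LYP-D3(BJ)/def2-SVP to ωB97M-V/def2-SVP//B3LYP-D3(BJ)/def2-SVP raises the barrier, counted from the reactant at its lowest located minimum, by 8.7 kcal/mol. Finally, in electronic energy in the gas phase, the change from B3LYP-D3(BJ)/def2-SVP to ωB97M-V/def2-TZVP//B3LYP-D3(BJ)/def2-SVP raises the barrier, counted from the reactant at its lowest located minimum, by 6.0 kcal/mol.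

What are the heights themselves? The calculation gives them in the same sequence: with the saddle point and the minima on both sides kept as optimised at B3LYP-D3(BJ)/def2-SVP, the barrier in electronic energy above the reactant at its lowest located minimum in the gas phase comes to 34.6 kcal/mol at B3LYP-D3(BJ)/def2-SVP, 44.2 kcal/mol at M06-2X/def2-SVP, 37.9 kcal/mol at PBE0-D3(BJ)/def2-SVP, 36.0 kcal/mol at PBE0-D3(BJ)/def2-TZVP, 43.3 kcal/mol at ωB97M-V/def2-SVP and 40.6 kcal/mol at ωB97M-V/def2-TZVP.

And where does the product lie relative to the reactant? At the geometry's own level the calculation gives a reaction energy of 11.3 kcal/mol in electronic energy between the separate, relaxed molecules of the two sides at B3LYP-D3(BJ)/def2-SVP in the gas phase. The next level gives a reaction energy of 14.1 kcal/mol in electronic energy between the separate, relaxed molecules of the two sides at M06-2X/def2-SVP//B3LYP-D3(BJ)/def2-SVP in the gas phase. After that the calculation gives a reaction energy of 11.0 kcal/mol in electronic energy between the separate, relaxed molecules of the two sides at PBE0-D3(BJ)/def2-SVP//B3LYP-D3(BJ)/def2-SVP in the gas phase. Its partner gives a reaction energy of 10.5 kcal/mol in electronic energy between the separate, relaxed molecules of the two sides at PBE0-D3(BJ)/def2-TZVP//B3LYP-D3(BJ)/def2-SVP in the gas phase. The following level gives a reaction energy of 10.9 kcal/mol in electronic energy between the separate, relaxed molecules of the two sides at ωB97M-V/def2-SVP//B3LYP-D3(BJ)/def2-SVP in the gas phase. The closing entry of the series is a reaction energy of 9.8 kcal/mol in electronic energy between the separate, relaxed molecules of the two sides at ωB97M-V/def2-TZVP//B3LYP-D3(BJ)/def2-SVP in the gas phase.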